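`C/[CH:8]=[N+:9](/C)[O-:1].CC[CH:4]=[C:3](C)C`

Notes on this step, for later. C8 carries one methyl group and one hydrogen. N9, bonded to C8, carries a second methyl group and the oxygen O1, with formal charges of plus on N9 and minus on O1. In the other partner, C4 bears an ethyl group and one hydrogen, and C3 bears two methyl groups. The reaction as drawn: `C/[CH:8]=[N+:9](/C)[O-:1].CC[CH:4]=[C:3](C)C>>CC[C@@H:4]1[C@H:8](C)[N:9](C)[O:1][C:3]1(C)C`. As drawn, from left to right, this step is a 1,3-dipolar cycloaddition of a nitrone to an alkene.

Reading the drawing, C8-C4 and O1-C3 are the two new bonds, so a five-membered ring closes with C8, N9, O1, C3 and C4 in it. C8-N9 drops to a single bond, and C4-C3 drops to a single bond.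

How high would the barrier be, from these structures alone? The forecaster reasoned that an alkene with only alkyl groups would be a poor partner. The forecaster judged that the nitrone would lack a strongly polarizing group too. The barrier should be set mainly by the cost of distorting both pieces into the transition state. The two methyl groups on C3 should add to that cost as the oxygen approaches. Trading two pi bonds for two sigma bonds should favour the product. The fully substituted C3 beside the ring oxygen should temper that gain, and the ethyl group on C4 should do the same.

Convention from here on: energies are given in electronic energy at ωB97M-V/def2-TZVP//B3LYP-D3(BJ)/def2-SVP in the gas phase and a barrier is counted from the separated molecules, unless something else is named. For this saddle point, the calculation finds a barrier that comes to 18.2 kcal/mol in electronic energy above the separated molecules at ωB97M-V/def2-TZVP//B3LYP-D3(BJ)/def2-SVP in the gas phase. The blind forecast of 18.0 kcal/mol for the barrier in electronic energy above the separated molecules at ωB97M-V/def2-TZVP//B3LYP-D3(BJ)/def2-SVP in the gas phase proved 0.2 kcal/mol too low, which counts as a hit.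

Now the level of theory. Level after level on the same structures (the saddle point and the minima on both sides, from B3LYP-D3(BJ)/def2-SVP), the barrier in electronic energy above the separated molecules in the gas phase reads 12.2 kcal/mol at B3LYP-D3(BJ)/def2-SVP, 23.5 kcal/mol at B3LYP/6-31G(d), 19.3 kcal/mol at M06-2X/def2-TZVP, 14.7 kcal/mol at ωB97X-D/def2-SVP and 18.2 kcal/mol at ωB97M-V/def2-TZVP. Taking the geometry's own level as the reference, from B3LYP-D3(BJ)/def2-SVP to B3LYP/6-31G(d)//B3LYP-D3(BJ)/def2-SVP the barrier, counted from the separated molecules, rises by 11.3 kcal/mol; both barriers are in electronic energy in the gas phase. Next, from B3LYP-D3(BJ)/def2-SVP to M06-2X/def2-TZVP//B3LYP-D3(BJ)/def2-SVP the barrier, counted from the separated molecules, rises by 7.1 kcal/mol; both barriers are in electronic energy in the gas phase. And for the remaining functional, from B3LYP-D3(BJ)/def2-SVP to ωB97X-D/def2-SVP//B3LYP-D3(BJ)/def2-SVP the barrier, counted from the separated molecules, rises by 2.5 kcal/mol; both barriers are in electronic energy in the gas phase.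

Now where the step leads. The path closes on a -25.0 kcal/mol reaction energy in electronic energy between the minima at the two ends of the path at ωB97M-V/def2-TZVP//B3LYP-D3(BJ)/def2-SVP in the gas phase. The geometry's own level gives a -18.4 kcal/mol reaction energy in electronic energy between the minima at the two ends of the path at B3LYP-D3(BJ)/def2-SVP in the gas phase. The separate molecules show a -32.2 kcal/mol reaction energy in electronic energy between the separate, relaxed molecules of the two sides at ωB97M-V/def2-TZVP//B3LYP-D3(BJ)/def2-SVP in the gas phase. The blind forecast of -28.0 kcal/mol for the reaction energy in electronic energy between the separate, relaxed molecules of the two sides at ωB97M-V/def2-TZVP//B3LYP-D3(BJ)/def2-SVP in the gas phase proved 4.2 kcal/mol too high.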